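Which bonds change in the step `C[C:7](=[S:8])[O:5][c:9]1ccc(C#N)cc1>>C[C:7]([S:8][c:9]1ccc(C#N)cc1)=[O:5]`, and how high is its barrier? The bond C9-S8 has to form and the bond C9-O5 has to break. The step drawn here, read from left to right, is a 1,3 shift of an aryl group from oxygen to sulfur in O-aryl thiono compounds. In the same step, O5-C7 rises to a double bond and C7-S8 drops to a single bond. The reactant is a thiono ester. Its C7 bears a methyl group, a double bond to S8 and a single bond to O5. S8 has no other neighbour, while O5 links C7 to C9. C9 belongs to a six-membered benzene ring, and the cyano group stands on the ring carbon para to it. The two ring carbons next to C9 each bear a hydrogen. O5 and S8 are both bonded to C7, so the atom that receives C9 lies one atom away from the atom that gives it up. The product is a thioester: S8 now bridges C7 and C9, O5 is the carbonyl oxygen on C7, and C9 bears sulfur in place of oxygen. Barriers from the reactant at its lowest located minimum, in electronic energy, in the gas phase, on geometries optimised at B3LYP-D3(BJ)/def2-SVP. +1.7 kcal/mol: by so much this step's barrier moves from B3LYP-D3(BJ)/def2-SVP, 39.5 kcal/mol, to ωB97M-V/def2-TZVP, 41.2 kcal/mol. For that change the class's median is +1.6 kcal/mol over 253 steps computed alike; eight of ten lie between +1.0 kcal/mol and +2.2 kcal/mol; this step lies inside that span. For a next step computed alike expect the barrier at ωB97M-V/def2-TZVP within 0.6 kcal/mol of its barrier at B3LYP-D3(BJ)/def2-SVP plus the class's median: in eight of ten cases or more a counted step stayed within the allowance. The bare distance between this step's two barriers is 1.7 kcal/mol; the sum comes to 41.1 kcal/mol with the median, 0.1 kcal/mol away: within the allowance. This step does not belong to the 253 steps counted.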